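`CC[C:4]#[N+:1][N-:9]C.CC(C)[C:7]#[CH:8]>>CC[c:4]1[n:1][n:9](C)[c:7](C(C)C)[cH:8]1`

`CC[C:4]#[N+:1][N-:9]C.CC(C)(C)[C:7]#[CH:8]>>CC[c:4]1[n:1][n:9](C)[c:7](C(C)(C)C)[cH:8]1`

The two reactions drawn here belong to one class: read from left to right, each is a 1,3-dipolar cycloaddition of a nitrile imine to an alkyne.

The isopropyl member and the tert-butyl member differ in one group: the substituent on C7 of the alkyne. The carbon attached to C7 carries two methyl groups and a hydrogen in the isopropyl member, and three methyl groups in the tert-butyl member. The nitrile imine is the same molecule in both reactions: its carbon C4 bears an ethyl group and is drawn with a triple bond to the positively charged N1, and N1 is bonded to N9, which carries the negative charge and a methyl group. The partner in each reaction is a terminal alkyne, with a hydrogen on C8. Two bonds form in each member: C4-C8 and N9-C7. No bond breaks as drawn; the atoms of C4-N1 and of C8-C7 stay joined, now within a ring. The varied group stands directly on C7, an atom that takes a new bond. Each product is a pyrazole, a ring of five atoms, C4, N1, N9, C7 and C8, with the ethyl group on C4, the methyl group on N9 and a hydrogen on C8.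

The zero of both barriers is the separated molecules; a gap is called only where it is larger than 1.0 kcal/mol; all barriers here are electronic energies in the gas phase; both levels use one set of geometries, optimised at B3LYP-D3(BJ)/def2-SVP.

For the isopropyl member the barrier at B3LYP/def2-SVP is 10.2 kcal/mol, for the tert-butyl member it is 11.6 kcal/mol; the gap is 1.4 kcal/mol, and the lower barrier is the isopropyl member's.

The isopropyl member comes to a barrier of 3.6 kcal/mol at B3LYP-D3(BJ)/def2-SVP, the tert-butyl member to one of 4.6 kcal/mol: 1.0 kcal/mol apart, and so too close to call.

The isopropyl member's barrier moves by -6.6 kcal/mol from B3LYP/def2-SVP to B3LYP-D3(BJ)/def2-SVP, the tert-butyl member's by -7.0 kcal/mol; the gap, the tert-butyl member's barrier less the isopropyl member's, goes from +1.4 kcal/mol to +1.0 kcal/mol: a move of 0.4 kcal/mol.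

Across 59 counted pairs of 82 reactions in this class, the sizes of the moves have these medians: 6.1 kcal/mol for a barrier, 0.6 kcal/mol for a gap; for eight of ten gaps the move is 1.0 kcal/mol or less; among the 30 pairs with a called gap at B3LYP/def2-SVP the order is the same at B3LYP-D3(BJ)/def2-SVP for 21, the other way round for none and too close to call for 9; this pair is among those counted.

Where a further pair of the class comes in, what the gap is at B3LYP/def2-SVP serves as the estimate at B3LYP-D3(BJ)/def2-SVP, and eight of ten stay within 1.0 kcal/mol of that; against a gap's 0.6 kcal/mol, a barrier's own median move is 6.1 kcal/mol: twice as much or more; what is counted is what the change of level does to a pair's gap, not the error of either level.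

This pair's gap moves by 0.4 kcal/mol, within the allowance of 1.0 kcal/mol; the order of the two is called at B3LYP/def2-SVP and too close to call at B3LYP-D3(BJ)/def2-SVP.

How often such an estimate holds was counted on some computed cases of the class; for further cases it may hold less often.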